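I read the drawing before anything else. The phenoxy member is `c1ccc(O[C:9]([CH:2]=[C:7]=[O:10])=[O:5])cc1.C[C:6]#[CH:1]>>C[c:6]1[c:7](=[O:10])[cH:2][c:9](Oc2ccccc2)[o:5][cH:1]1`. The 4-pyridyl member is `c1cc([C:9]([CH:2]=[C:7]=[O:10])=[O:5])ccn1.C[C:6]#[CH:1]>>C[c:6]1[c:7](=[O:10])[cH:2][c:9](-c2ccncc2)[o:5][cH:1]1`. The alkyne partner is the same in both, with a methyl group on C6 and a hydrogen on C1. Two bonds form: O5-C1 and C7-C6. As drawn, O5-C9 and C2-C7 drop to single bonds, C6-C1 drops from a triple to a double bond and C9-C2 rises to a double bond. The one change stands on C9. C9 forms no new bond itself, but it is bonded to O5, and O5 gains one. So the change sits next to a reacting atom. The phenoxy group reaches C9 through an oxygen; the 4-pyridyl group reaches it through a ring carbon.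

What should that do? The forecaster reasoned that the electron-poor pyridyl ring would pull density out of the conjugated system and lower its empty orbital. It reasoned that the phenoxy oxygen would push a lone pair into the carbonyl and dampen the electrophilicity at C7. The forecaster judged attack at C7 to be the deciding factor for a neutral alkyne. It expected the 4-pyridyl member to have the lower barrier. The forecaster also guessed a figure for the gap.

What follows is electronic energy at ωB97M-V/def2-TZVP on geometries from B3LYP-D3(BJ)/def2-SVP in the gas phase wherever nothing else is named, with each barrier counted from the separated molecules. The barrier in electronic energy above the separated molecules at ωB97M-V/def2-TZVP//B3LYP-D3(BJ)/def2-SVP in the gas phase of the phenoxy member lies 2.4 kcal/mol above that of the 4-pyridyl member. The blind forecast that the 4-pyridyl member would have the lower barrier holds: the barrier in electronic energy above the separated molecules at ωB97M-V/def2-TZVP//B3LYP-D3(BJ)/def2-SVP in the gas phase for the 4-pyridyl member, 24.2 kcal/mol, is lower than that for the phenoxy member, 26.6 kcal/mol. On the size of the gap, the blind forecast of 2.0 kcal/mol for the gap by which the 4-pyridyl member would lie below the other, both barriers taken in electronic energy above the separated molecules at ωB97M-V/def2-TZVP//B3LYP-D3(BJ)/def2-SVP in the gas phase, came out 0.4 kcal/mol too small, which counts as a hit.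

I turn to the transition state of each member. The bond orders are of Wiberg's kind, in the IAO basis, at B3LYP-D3(BJ)/def2-SVP. The group stands on C9, and C9 is bonded to O5. The bond I ask about next is O5-C1, then C7-C6. The two members are about the same in the mean share of their change in bond order that the two forming bonds have made, the share of its change in bond order that O5-C1 has made, the share of its change in bond order that C7-C6 has made and the synchronicity, all at the transition state. Now I look inside one member. At the transition state of the 4-pyridyl member, O5-C1 is less advanced than C7-C6. Where on the path do the two saddle points stand? The transition state is early in both members.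

Now I go to the end of the step. The ring has closed, giving `Cc1coc(Oc2ccccc2)cc1=O` from the phenoxy member and `Cc1coc(-c2ccncc2)cc1=O` from the 4-pyridyl member. The reaction energy in electronic energy between the separate, relaxed molecules of the two sides at ωB97M-V/def2-TZVP//B3LYP-D3(BJ)/def2-SVP in the gas phase for the phenoxy member, -44.3 kcal/mol, is higher than that for the 4-pyridyl member, -56.1 kcal/mol.

One more pair of barriers remains. The barrier in electronic energy above the separated molecules at B3LYP-D3(BJ)/def2-SVP in the gas phase for the phenoxy member, 18.5 kcal/mol, is higher than that for the 4-pyridyl member, 16.0 kcal/mol.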